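Start with the two drawings, `CCCC[c:5]1[n:3][n:7][n:6](C)[n:9]1` and `CC(=O)OCC[c:5]1[n:3][n:7][n:6](C)[n:9]1`. Each is a five-membered ring of one carbon and four nitrogens. A methyl group sits on N6, and a methylene group sits on C5. In the step, two bonds break, C5-N3 and N6-N7. N3 and N7 leave as dinitrogen, and C5, N9 and N6 stay behind in an open chain, drawn for the propyl member as `CCCCC#[N+][N-]C`.

The one change sits on that methylene carbon, which carries a propyl group in one member and an acetoxymethyl group in the other. That puts the change further off from C5, and it touches no atom next to a reacting one.

The forecaster reasoned that the reacting atoms would see the same surroundings in both members. It expected the ester oxygen to pull weakly on electrons through the chain. The forecaster reasoned that C5 would be partly positive at the transition state. A weakly withdrawing chain should then raise the barrier slightly. The forecaster concluded that the two barriers would be about the same, with the propyl member marginally lower.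

Unless something else is named, an energy here is an electronic energy at ωB97M-V/def2-TZVP on geometries from B3LYP-D3(BJ)/def2-SVP in the gas phase, and a barrier is counted from the reactant at its lowest located minimum. The blind forecast that the two barriers would come out about the same does not hold: the barrier in electronic energy above the reactant at its lowest located minimum at ωB97M-V/def2-TZVP//B3LYP-D3(BJ)/def2-SVP in the gas phase for the acetoxymethyl member, 53.2 kcal/mol, is higher than that for the propyl member, 50.9 kcal/mol. For the size of the gap, the blind forecast of 0.4 kcal/mol for the gap between the two barriers in electronic energy above the reactant at its lowest located minimum at ωB97M-V/def2-TZVP//B3LYP-D3(BJ)/def2-SVP in the gas phase came out 1.9 kcal/mol too small. Set member against member, the barrier in electronic energy above the reactant at its lowest located minimum at ωB97M-V/def2-TZVP//B3LYP-D3(BJ)/def2-SVP in the gas phase of the acetoxymethyl member lies 2.3 kcal/mol above that of the propyl member.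

Now to each transition state. The chain hangs on C5. The bond to ask about next is C5-N3, then N6-N7. Bond orders are Wiberg bond orders in the IAO basis, at B3LYP-D3(BJ)/def2-SVP. The two members are about the same in the mean share of their change in bond order that the two breaking bonds have made, the share of its change in bond order that C5-N3 has made, the share of its change in bond order that N6-N7 has made and the synchronicity, all at the transition state. As for the place of the saddle point on the path, the transition state is late in both members.

The step ends in dinitrogen and the open chain, and the reaction energy in electronic energy between the separate, relaxed molecules of the two sides at ωB97M-V/def2-TZVP//B3LYP-D3(BJ)/def2-SVP in the gas phase for the propyl member, 28.0 kcal/mol, and that for the acetoxymethyl member, 27.6 kcal/mol, are about the same. Last comes the method behind the geometries: the barrier in electronic energy above the reactant at its lowest located minimum at B3LYP-D3(BJ)/def2-SVP in the gas phase for the propyl member, 44.0 kcal/mol, is lower than that for the acetoxymethyl member, 45.6 kcal/mol.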